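The four furans are `CCc1ccco1` with an ethyl group, `c1ccc(-c2ccco2)cc1` with a phenyl group, `CSc1ccco1` with a methylthio group and `COc1ccco1` with a methoxy group. Each meets the alkyne `N#C[C:5]#[C:2]C#N`, whose carbons C5 and C2 each bear a cyano group. For the ethyl member the reaction as drawn is `CC[c:4]1o[cH:3][cH:9][cH:1]1.N#C[C:5]#[C:2]C#N>>CC[C@:4]12O[C@H:3]([CH:9]=[CH:1]1)[C:2](C#N)=[C:5]2C#N`. In every member the group stands on C4, one of the two ring carbons bonded to the ring oxygen. The other ring carbon bonded to that oxygen is C3, which bears a hydrogen. The remaining ring carbons, C1 and C9, also bear hydrogen. Two bonds form in every member, C4-C5 and C3-C2, and the reacting atoms form a ring of six atoms at the transition state. In the product the ring oxygen bridges C3 and C4, C1-C9 rises to a double bond, C5-C2 drops from a triple to a double bond, and C4-C1 and C9-C3 each drop to a single bond.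

What differs between the members therefore sits directly on a reacting atom. Two groups reach C4 through carbon: the ethyl group through a saturated carbon and the phenyl group through a carbon of a benzene ring. The other two reach it through an atom that also carries a methyl group: sulfur in the methylthio group and oxygen in the methoxy group. In the methoxy member C4 thus bears two oxygen atoms.

The forecaster reasoned that the barrier would depend on how well each furan could push electron density toward the alkyne. The forecaster expected that the methoxy group would give the lowest barrier as the strongest donor. The methylthio group should sit just above it, since its sulfur was expected to overlap poorly with the ring. The ethyl group should be clearly higher, with weak inductive donation and no conjugative help. The forecaster judged that the phenyl group would stand highest, because its conjugation with the furan would be lost as C4 pyramidalised and its weak donation could not compensate.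

For the energies that now come, the level here is ωB97M-V/def2-TZVP//B3LYP-D3(BJ)/def2-SVP in the gas phase and the kind of energy electronic energy, save where another is named; a barrier is measured from the separated molecules. Across the four members, the blind forecast that the barriers would rise in the order the methoxy member, the methylthio member, the ethyl member and the phenyl member does not hold: in rising order of the barrier in electronic energy above the separated molecules at ωB97M-V/def2-TZVP//B3LYP-D3(BJ)/def2-SVP in the gas phase: the methoxy member, 10.5 kcal/mol; the ethyl member, 12.3 kcal/mol; the methylthio member, 13.8 kcal/mol, and the phenyl member, 14.3 kcal/mol, about the same. The calculation gives a range of 3.8 kcal/mol between the lowest and the highest value of the barrier in electronic energy above the separated molecules at ωB97M-V/def2-TZVP//B3LYP-D3(BJ)/def2-SVP in the gas phase in the series. Beside it stands a range of 4.6 kcal/mol between the lowest and the highest value of the barrier in electronic energy above the separated molecules at B3LYP-D3(BJ)/def2-SVP in the gas phase in the series.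

Now the reaction energies. In rising order of the reaction energy in electronic energy between the separate, relaxed molecules of the two sides at ωB97M-V/def2-TZVP//B3LYP-D3(BJ)/def2-SVP in the gas phase: the methoxy member, -25.2 kcal/mol; the ethyl member, -23.9 kcal/mol; the methylthio member, -22.4 kcal/mol; the phenyl member, -20.1 kcal/mol. Does the reaction energy go along with the barrier here? Among the four members, in every pair that differs in both, the lower barrier in electronic energy above the separated molecules at ωB97M-V/def2-TZVP//B3LYP-D3(BJ)/def2-SVP in the gas phase goes with the lower reaction energy between the separate, relaxed molecules of the two sides. The next quantity is the distance at the transition state. In rising order of the length of C4-C5 at the transition state: the ethyl member, 2.23 Å; the phenyl member, 2.44 Å; the methylthio member, 2.51 Å, and the methoxy member, 2.53 Å, about the same. In rising order of the length of C3-C2 at the transition state: the phenyl member, 1.90 Å, and the methylthio member, 1.91 Å, about the same; the methoxy member, 1.96 Å; the ethyl member, 2.07 Å. Does the C3-C2 distance at the transition state go along with the barrier? Among the four members, in four of the five pairs that differ in both, the lower barrier in electronic energy above the separated molecules at ωB97M-V/def2-TZVP//B3LYP-D3(BJ)/def2-SVP in the gas phase goes with the longer C3-C2 distance at the transition state, in the other one with the shorter. The last quantity is the bond order. The bond orders are of Wiberg's kind, in the IAO basis, at B3LYP-D3(BJ)/def2-SVP.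

Start with the furan that carries the ethyl group. C4-C5 has made 35% of its change in bond order at the transition state of the ethyl member, and C3-C2 has made 45% of its change in bond order. The transition state of the ethyl member is early. The phenyl group on C4 comes next. C4-C5 has made 25% of its change in bond order at the transition state of the phenyl member, and C3-C2 has made 56% of its change in bond order. At the transition state of the phenyl member, C3-C2 is further along than C4-C5, and the transition state of the phenyl member is central. With sulfur bonded to C4, C4-C5 has made 21% of its change in bond order at the transition state of the methylthio member, and C3-C2 has made 54% of its change in bond order. At the transition state of the methylthio member, C3-C2 is further along than C4-C5, and the transition state of the methylthio member is early. With the oxygen of the methoxy group bonded to C4, C4-C5 has made 19% of its change in bond order at the transition state of the methoxy member, and C3-C2 has made 50% of its change in bond order. C3-C2 is further along than C4-C5 at the transition state of the methoxy member, and the transition state of the methoxy member is early.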